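`Cc1ccc([C:2]#[N+:5][CH2-:9])cc1.c1coc([C:6]#[N:4])n1`

Could you walk me through this step, bond by bond?

Two bonds have to be made, C2-C6 and C9-N4, and no bond has to be broken outright. Written with its atom labels, the step is `Cc1ccc([C:2]#[N+:5][CH2-:9])cc1.c1coc([C:6]#[N:4])n1>>Cc1ccc([C:2]2=[N:5][CH2:9][N:4]=[C:6]2c2ncco2)cc1`. Let us read that from left to right. In the first molecule, C2 carries the benzene ring with its methyl group, and it is joined to N5 by a triple bond. N5 bears a formal positive charge, and it is joined in turn to C9, a methylene end with a formal negative charge. In the second molecule, C6 is the carbon of the cyano group, attached to the oxazole ring, and N4 is the nitrogen at the end of that cyano group. C2 meets C6, and C9 meets N4. C6-N4 and C2-N5, triple bonds on the left, are drawn as double bonds on the right. In the product, C2, N5, C9, N4 and C6 are linked in a ring. Counted around, the new ring of the drawn product has five members. Sketch both partners and write the labels in, as that helps with everything that comes next.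

As drawn, from left to right, this step is a 1,3-dipolar cycloaddition of a nitrile ylide to a cyano group.

Now we can walk from the reactant end toward the product end, one stop at a time. Let me fix the terms for the walk. Unless something else is named, barriers are counted from the complex of the two partners and given in electronic energy, in the gas phase, at B3LYP-D3(BJ)/def2-SVP. The bond orders are of Wiberg's kind, in the IAO basis. The path has a single stage.

Watch two atom pairs, C2 with C6 and C9 with N4. 3% into the stretch of the path in which the bonds change, the electronic energy at B3LYP-D3(BJ)/def2-SVP in the gas phase stands at 4.6 kcal/mol above the complex of the two partners; C2-C6 is 2.63 Å long (bond order 0.07), C9-N4 is 2.84 Å long (0.05).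

Where does the transition state lie? The transition state comes at 39% of the stretch of the path in which the bonds change.

How much of their change have the forming bonds C2-C6 and C9-N4 made there? The two forming bonds have made 23% of their change in bond order at the transition state, on average: by that measure (under 40% early, over 60% late) it is early; where it lies on the way, in per cent of the stretch, is another measure.

How high is the top of the path? The calculation finds a barrier that comes to 8.9 kcal/mol in electronic energy above the complex of the two partners at B3LYP-D3(BJ)/def2-SVP in the gas phase. Beside it stands a barrier that comes to 9.5 kcal/mol in electronic energy above the complex of the two partners at ωB97M-V/def2-TZVP//B3LYP-D3(BJ)/def2-SVP in the gas phase.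

Now look again at C2-C6 and C9-N4. 97% into the stretch of the path in which the bonds change, the electronic energy at B3LYP-D3(BJ)/def2-SVP in the gas phase stands at 43.1 kcal/mol below the complex of the two partners; C2-C6 is 1.61 Å long (bond order 0.95), C9-N4 is 1.57 Å long (0.95). At 97% of that stretch the path is not yet at its end: the energy there lies 12.1 kcal/mol above the minimum at the product end of the path. The step has a reaction energy that comes to -55.2 kcal/mol in electronic energy between the minima at the two ends of the path at B3LYP-D3(BJ)/def2-SVP in the gas phase.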